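`C[C@H:8]1[CH:4]=[C:1](C(F)(F)F)[CH2:3][S:9]1(=O)=O>>C/[CH:8]=[CH:4]\[C:1](C(F)(F)F)=[CH2:3].O=[S:9]=O`

`C[C@H:8]1[CH:4]=[C:1](F)[CH2:3][S:9]1(=O)=O>>C/[CH:8]=[CH:4]\[C:1](F)=[CH2:3].O=[S:9]=O`

Read from left to right, both reactions drawn here are of one class: each is a cheletropic loss of sulfur dioxide from a 3-sulfolene to a diene.

The single change between the two structures is the group on C1: the trifluoromethyl member carries a trifluoromethyl group at that atom, the fluoro member a fluorine atom. Everything else is drawn alike. Each reactant is a five-membered cyclic sulfone with one carbon-carbon double bond in the ring. The ring runs from S9, which bears two oxygen atoms, through C8, C4, C1 and C3 back to S9. C8 is a stereocentre and bears a methyl group, and the ring double bond is C4-C1. In both members C8-S9 and C3-S9 break. S9 departs with its two oxygen atoms as sulfur dioxide. No new bond forms between atoms that were apart. Within the carbon chain, C8-C4 rises to a double bond, C1-C3 rises to a double bond, and C4-C1 drops to a single bond. The changed group sits on C1, which keeps both of its ring neighbours. C1 is joined to C3, one of the two carbon atoms that part from S9, and stands two bonds from S9 by way of C3. The other product is an open-chain diene with the methyl group on C8 and a methylene end at C3.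

Every barrier below is an electronic energy in the gas phase; gaps of 1.0 kcal/mol or less are left uncalled; both members' barriers are counted from the reactant at its lowest located minimum; one set of geometries, from B3LYP-D3(BJ)/def2-SVP, serves both levels.

At B3LYP-D3(BJ)/def2-SVP one finds a barrier of 24.0 kcal/mol for the trifluoromethyl member and of 21.6 kcal/mol for the fluoro member: the two lie 2.4 kcal/mol apart, and the fluoro member has the lower barrier.

The barriers at B3LYP-D3(BJ)/def2-TZVP are 29.5 kcal/mol for the trifluoromethyl member and 26.8 kcal/mol for the fluoro member; the fluoro member's is the lower by 2.7 kcal/mol.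

From B3LYP-D3(BJ)/def2-SVP to B3LYP-D3(BJ)/def2-TZVP the trifluoromethyl member's barrier moves by +5.5 kcal/mol and the fluoro member's by +5.2 kcal/mol; the gap, the fluoro member's barrier less the trifluoromethyl member's, goes from -2.4 kcal/mol to -2.7 kcal/mol: a move of 0.3 kcal/mol.

Taking the counted pairs of the class together, 397 pairs of 293 reactions, the median size of a barrier's move is 5.1 kcal/mol, that of a gap's move 0.5 kcal/mol; 1.2 kcal/mol or less is the move of eight gaps in ten; the order that is called at B3LYP-D3(BJ)/def2-SVP, in 225 pairs, stands at B3LYP-D3(BJ)/def2-TZVP in 183, is turned round in none and is too close to call in 42; this pair is among those counted.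

For a further pair of this class, what the gap is at B3LYP-D3(BJ)/def2-SVP serves as the estimate at B3LYP-D3(BJ)/def2-TZVP, and eight of ten stay within 1.2 kcal/mol of that; a barrier by itself moves by 5.1 kcal/mol in the median, at least twice as far as a gap (0.5 kcal/mol); the 1.2 kcal/mol comes from the spread of the gaps' moves and says nothing of the error of either level.

Here the gap moves by 0.3 kcal/mol, which is within the allowance of 1.2 kcal/mol; the pair's order holds: the fluoro member has the lower barrier at B3LYP-D3(BJ)/def2-SVP and at B3LYP-D3(BJ)/def2-TZVP.

How often such an estimate holds was counted on some computed cases of the class; for further cases it may hold less often.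

Outside that comparison, on the same geometries, the more reliable ωB97M-V/def2-TZVP gives barriers of 38.7 kcal/mol for the trifluoromethyl member and 36.2 kcal/mol for the fluoro member.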